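Which bonds have to be made and broken in `[H]/N=C(\O)[CH:2]=[CH2:1].C[NH:5][CH3:8]>>[H]/N=C(\O)[CH:2]([CH2:1][NH:5]C)[CH3:8]`, and how high is the barrier of this step?

Sorted by what happens to the bonds, this step stands with steps that start from two molecules, from a public data set, recomputed alike, in which likewise a carbon-carbon bond forms, a carbon-nitrogen bond forms, a carbon-nitrogen bond breaks and a carbon-carbon double bond becomes a single bond. For the class it counts which bonds change and which of them share an atom, nothing else in the molecules; no member has more than 10 non-hydrogen atoms.

C8-C2 forms, N5-C1 forms, C8-N5 breaks, and C2-C1 drops to a single bond. The molecule with the carbon-carbon double bond is a vinyl compound. C1 is its terminal methylene carbon, and C2 carries one hydrogen and is joined to a carbon that bears a hydroxyl group and a double bond to a nitrogen with one hydrogen on it. The partner is dimethylamine: N5 carries one hydrogen and two methyl groups, and C8 is the carbon of one of those methyl groups. Each end of the double bond receives one atom of the bond that breaks. At the saddle point the reacting atoms C8, C2, C1 and N5 form a ring of four atoms. New in the product are a methyl group on C2 and a link from C1 to the nitrogen: C2 now bears C8, C1, one hydrogen and the carbon with the hydroxyl group, C1 is a methylene carbon between C2 and N5, and N5 bears C1, one hydrogen and the remaining methyl group.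

Both barriers are electronic energies in the gas phase, counted from the separated molecules, on geometries from B3LYP-D3(BJ)/def2-SVP. The barrier of this step: 65.6 kcal/mol at B3LYP/def2-SVP; 58.3 kcal/mol at B3LYP-D3(BJ)/def2-SVP; the move, -7.3 kcal/mol. Its class, 217 steps computed alike, has a median of -7.1 kcal/mol for that change, with eight of ten from -9.3 kcal/mol to -5.9 kcal/mol: this step lies inside that span. Add the class's median to a barrier at B3LYP/def2-SVP: in eight of ten or more of these steps the sum lay within 2.2 kcal/mol of the barrier at B3LYP-D3(BJ)/def2-SVP; on a next step of the class allow for as much. If nothing is added, this step's barrier at B3LYP/def2-SVP is 7.3 kcal/mol off the one at B3LYP-D3(BJ)/def2-SVP; with the median added the sum reads 58.5 kcal/mol and misses by 0.2 kcal/mol: within the allowance. This step belongs to the 217 steps counted.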